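B: Which silicon-carbon bond has come further at the transition state of `C/[CH:2]=[CH:7]/[CH2:6][SiH2:4]c1ccc(F)cc1>>C[C@@H:2]([CH:7]=[CH2:6])[SiH2:4]c1ccc(F)cc1`?

A: As drawn, from left to right, this step is a 1,3-silyl shift of an allylsilane.

B: Walk me through the drawing. What has to change?

A: On the left, Si4 sits on the methylene carbon C6. It also carries two hydrogens and a fluorophenyl ring, with the fluorine para to silicon. C6 is joined to C7, and C7 is double-bonded to C2, which bears a methyl group. On the right, Si4 sits on C2. Si4-C2 forms and Si4-C6 breaks. C6-C7 rises to a double bond, and C7-C2 drops to a single bond. The drawn product has a stereocentre at C2, which holds the methyl group, a hydrogen, the vinyl group and the silicon.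

B: So silicon starts on a carbon with two hydrogens and ends on a carbon with a methyl group. What are the silicon-carbon distances at the two ends of the path?

A: The path opens with Si4-C6 measuring 1.90 Å at the reactant end of the path and closes with Si4-C2 measuring 1.91 Å at the product end of the path.

B: And at the transition state?

A: Si4-C2 at the transition state, 2.30 Å, is shorter than Si4-C6, 2.34 Å.

B: Distances are one measure. What do the bond orders say?

A: The bond orders are of Wiberg's kind, in the IAO basis and the charges are IAO charges, at B3LYP-D3(BJ)/def2-SVP. The optimised structure has an Si4-C2 bond order of 0.28 at the transition state and an Si4-C6 bond order of 0.27. Si4-C2 has covered 31% of the way to its product bond order, and Si4-C6 has covered 72% of the way to its product bond order. At the transition state, Si4-C6 is further along than Si4-C2.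

B: What about the carbon chain between those two ends?

A: That same structure holds a C6-C7 bond order of 1.28 at the transition state alongside a C7-C2 bond order of 1.29.

B: Where does the saddle point lie between reactant and product, and does the path pass through any separate stages?

A: The two forming and breaking bonds have made 52% of their change in bond order on average, and the saddle point is central. Along the path the bonds change in one stage.

B: Does the charge on the receiving carbon move as silicon arrives, and what does silicon itself do?

A: The calculation has a charge of -0.14 e on C2 at the reactant end of the path, then a charge of -0.26 e on C2 at the transition state. Silicon goes with a charge of 0.79 e on Si4 at the reactant end of the path, then a charge of 0.86 e on Si4 at the transition state.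

B: How high is the climb?

A: The level is ωB97X-D/def2-TZVP//B3LYP-D3(BJ)/def2-SVP in the gas phase and the energies are given in electronic energy, unless something else is named; a barrier is counted from the reactant at its lowest located minimum. The climb comes out as a 47.2 kcal/mol barrier in electronic energy above the reactant at its lowest located minimum at ωB97X-D/def2-TZVP//B3LYP-D3(BJ)/def2-SVP in the gas phase.

B: And where does the step end?

A: It closes with a 3.7 kcal/mol reaction energy in electronic energy between the separate, relaxed molecules of the two sides at ωB97X-D/def2-TZVP//B3LYP-D3(BJ)/def2-SVP in the gas phase.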